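`CC(=O)/[CH:7]=[N+:8](/C)[O-:5].CCO[C:1]#[CH:9]`

Let us begin on the board with the ring of five atoms in which the bonds change: C7, N8, O5, C1 and C9. Here is the reaction as drawn: `CC(=O)/[CH:7]=[N+:8](/C)[O-:5].CCO[C:1]#[CH:9]>>CCO[C:1]1=[CH:9][C@H:7](C(C)=O)[N:8](C)[O:5]1`. The step drawn here, read from left to right, is a 1,3-dipolar cycloaddition of a nitrone to an alkyne.

Take the left-hand partner. C7 carries one hydrogen and an acetyl group, and it is double-bonded to N8. N8 bears a methyl group and a formal positive charge, and O5 sits on N8 with a formal negative charge. In the right-hand partner, C1 and C9 are joined by a triple bond. C1 carries the ethoxy group through its oxygen, and C9 carries one hydrogen.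

On the right of the arrow the five atoms stand in one ring, and both formal charges are gone. Two bonds form, C7-C9 and O5-C1. C7-N8 drops to a single bond. C9-C1 goes from the triple bond of the drawing to a double bond. C1 now holds two oxygens, O5 and the ethoxy oxygen, and C7 keeps its hydrogen and its acetyl group.

We fix our terms for the path: bond orders are Wiberg bond orders in the IAO basis. As for the heights, barriers are counted from the complex of the two partners; unless something else is named they are given in electronic energy, in the gas phase, at B3LYP-D3(BJ)/def2-SVP.

Now we look at the pair C7 and C9 and the pair O5 and C1. At 3% of the stretch of the path in which the bonds change the electronic energy at B3LYP-D3(BJ)/def2-SVP in the gas phase is 8.1 kcal/mol above the complex of the two partners, with C7-C9 at 2.59 Å (bond order 0.06), O5-C1 at 2.58 Å (0.06).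

Where does the transition state lie? The transition state comes at 35% of the stretch of the path in which the bonds change. In the calculation it is s-trans at the non-reacting carbonyl group on C7: the oxygen of that group lies on the side of its bond to C7 away from the double bond C7-N8.

How high does the transition state stand? The calculation gives a barrier of 14.9 kcal/mol in electronic energy above the complex of the two partners at B3LYP-D3(BJ)/def2-SVP in the gas phase. Beside it stands a barrier of 17.4 kcal/mol in electronic energy above the complex of the two partners at ωB97M-V/def2-TZVP//B3LYP-D3(BJ)/def2-SVP in the gas phase.

How far have the two forming bonds come at the transition state? The two forming bonds have made 28% of their change in bond order at the transition state, on average: by that measure (under 40% early, over 60% late) it is early; where it lies on the way, in per cent of the stretch, is another measure. Along the path the bonds change in one stage.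

With the transition state passed, we read the same atoms once more: C7, C9, O5 and C1. At 48% of the stretch of the path in which the bonds change the electronic energy at B3LYP-D3(BJ)/def2-SVP in the gas phase is 11.6 kcal/mol above the complex of the two partners, with C7-C9 at 1.98 Å (bond order 0.55), O5-C1 at 2.12 Å (0.40). At 48% of that stretch the path is not yet at its end: the energy there lies 57.9 kcal/mol above the minimum at the product end of the path. For the whole step we have a reaction energy of -46.3 kcal/mol in electronic energy between the minima at the two ends of the path at B3LYP-D3(BJ)/def2-SVP in the gas phase.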